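The nitrile imine `C[N-:4][N+:9]#[C:2]c1ccc(F)cc1` carries a methyl group on N4 and a fluorophenyl ring on C2, with N9 between them. As drawn, N4 bears the formal negative charge, N9 bears the formal positive one, and C2-N9 is a triple bond. The alkyne `C[C:7]#[C:5]Br` has a triple bond between C7 and C5, with a methyl group on C7 and a bromine atom on C5. C7 and C5 carry different groups, so two different pyrazoles can be drawn from this pair.

Each route forms two bonds, and the routes differ in which alkyne carbon goes to which end of the three-atom unit. On the bromo-bearing carbon at nitrogen path, `C[N-:4][N+:9]#[C:2]c1ccc(F)cc1.C[C:7]#[C:5]Br>>C[n:4]1[n:9][c:2](-c2ccc(F)cc2)[c:7](C)[c:5]1Br`, the new bonds are C2-C7 and N4-C5. The ring of the product `C[c:7]1[c:2](-c2ccc(F)cc2)[n:9][n:4](C)[c:5]1Br` holds N4, N9, C2, C7 and C5, five atoms in all, and the bromine sits on the carbon bonded to the methylated nitrogen N4. On the bromo-bearing carbon at carbon path, `C[N-:4][N+:9]#[C:2]c1ccc(F)cc1.C[C:7]#[C:5]Br>>C[n:4]1[n:9][c:2](-c2ccc(F)cc2)[c:5](Br)[c:7]1C`, the new bonds are C2-C5 and N4-C7. In the product `C[c:7]1[c:5](Br)[c:2](-c2ccc(F)cc2)[n:9][n:4]1C` the bromine sits on the carbon between C2 and C7, and the methyl-bearing carbon C7 is bonded to N4. In both products the triple bonds C2-N9 and C7-C5 of the drawn molecules have become bonds of the ring.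

A forecast made from the structures alone would look to the electronic match between the two ends of each molecule. The forecaster reasoned that the nitrile imine would act as a nucleophilic dipole with C2 as its richest end. It reasoned that bromine would polarise the triple bond and make C5 the better acceptor site. It reasoned that the methyl group would push electron density onto C7 (probably a mistake, as a methyl group shifts π density towards the far carbon, here C5) and that C7 would pair best with N4. From that premise about C7, it argued that the other pairing would bring two electron-rich carbons into contact and raise the barrier. It reasoned that the other path would also put the bromine next to the methylated nitrogen, with some lone-pair repulsion in the forming ring. The forecaster expected that the bromo-bearing carbon at carbon path would have the lower barrier.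

Now the two barriers. Here the level is ωB97M-V/def2-TZVP//B3LYP-D3(BJ)/def2-SVP in the gas phase, energies are told in electronic energy and a barrier is measured from the separated molecules, save where something else is named. The blind forecast that the bromo-bearing carbon at carbon path would have the lower barrier does not hold: the barrier in electronic energy above the separated molecules at ωB97M-V/def2-TZVP//B3LYP-D3(BJ)/def2-SVP in the gas phase on the bromo-bearing carbon at nitrogen path, 8.8 kcal/mol, and that on the bromo-bearing carbon at carbon path, 9.2 kcal/mol, are about the same.

The transition states come next. At each of them the reacting atoms form a ring of five atoms. One saddle point shows lengths of 2.45 Å for C2-C7 and 2.38 Å for N4-C5 at the transition state of the bromo-bearing carbon at nitrogen path. The other saddle point shows lengths of 2.38 Å for C2-C5 and 2.46 Å for N4-C7 at the transition state of the bromo-bearing carbon at carbon path. For the progress of the forming bonds, by bond order is meant the Wiberg bond order in the IAO basis, at B3LYP-D3(BJ)/def2-SVP. At the transition state of the bromo-bearing carbon at nitrogen path, N4-C5 and C2-C7 are about equally far along. Turning to the second pair of forming bonds, at the transition state of the bromo-bearing carbon at carbon path, C2-C5 and N4-C7 are about equally far along. As for the place of the saddle points on the reaction coordinate, the transition state is early in both paths. The two paths are about the same in the mean share of their change in bond order that the two forming bonds have made and the synchronicity, all at the transition state.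

The gap between the two barriers can now be named. The barrier in electronic energy above the separated molecules at ωB97M-V/def2-TZVP//B3LYP-D3(BJ)/def2-SVP in the gas phase of the bromo-bearing carbon at carbon path and that of the bromo-bearing carbon at nitrogen path lie 0.4 kcal/mol apart, which counts as about the same. The bromo-bearing carbon at nitrogen path and the bromo-bearing carbon at carbon path lie too close to name a winner.

Beyond the saddle points lie the two pyrazoles, and the reaction energy in electronic energy between the separate, relaxed molecules of the two sides at ωB97M-V/def2-TZVP//B3LYP-D3(BJ)/def2-SVP in the gas phase on the bromo-bearing carbon at carbon path, -117.2 kcal/mol, is lower than that on the bromo-bearing carbon at nitrogen path, -115.8 kcal/mol. A final comparison comes from the calculation that supplied the geometries: the barrier in electronic energy above the separated molecules at B3LYP-D3(BJ)/def2-SVP in the gas phase on the bromo-bearing carbon at nitrogen path, 5.4 kcal/mol, and that on the bromo-bearing carbon at carbon path, 5.6 kcal/mol, are about the same.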